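Start with what you can read off the drawing. In `C[Si](C)(C)[N:7]=[N+:4]=[N-:3]` the trimethylsilyl group sits on N7, at one end of the azide chain, and N3 stands at the other end. In `Clc1ccc([C:9]#[CH:2])cc1` the chlorophenyl ring sits on C9, and C2 carries a hydrogen. The whole step is `C[Si](C)(C)[N:7]=[N+:4]=[N-:3].Clc1ccc([C:9]#[CH:2])cc1>>C[Si](C)(C)[n:7]1[n:4][n:3][cH:2][c:9]1-c1ccc(Cl)cc1`. The step drawn here, read from left to right, is a 1,3-dipolar cycloaddition of an azide to an alkyne. Which bonds must form? N7-C9 forms and N3-C2 forms, so a ring of five atoms closes, and in the product the silyl group on N7 stands next to the aryl ring on C9.

How high should the climb be? The forecaster reasoned that an uncatalysed addition of this kind would be slow and need heat. It thought that the silyl group on N7 would hinder the approach of C9 and push the barrier up. The forecaster expected a strongly downhill reaction. It reasoned that trading pi bonds for sigma bonds and creating the new ring should release much energy, and that the silyl and aryl neighbours should temper this slightly.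

What does the calculation say? Unless the sentence names something else, read every energy as electronic energy at ωB97M-V/def2-TZVP on geometries from B3LYP-D3(BJ)/def2-SVP in the gas phase and every barrier as measured from the separated molecules. The reacting atoms form a ring of five at the saddle point. That saddle point carries a 20.8 kcal/mol barrier at ωB97M-V/def2-TZVP//B3LYP-D3(BJ)/def2-SVP in the gas phase, in electronic energy, above the separated molecules. The blind forecast of 26.0 kcal/mol for the barrier in electronic energy above the separated molecules at ωB97M-V/def2-TZVP//B3LYP-D3(BJ)/def2-SVP in the gas phase was 5.2 kcal/mol too high.

From where do you count, though? The same saddle point also carries a 27.0 kcal/mol barrier at ωB97M-V/def2-TZVP//B3LYP-D3(BJ)/def2-SVP in the gas phase, in electronic energy, above the complex of the two partners. Now look at the level on which the geometries were optimised. Counted from the complex of the two partners the barrier in electronic energy at B3LYP-D3(BJ)/def2-SVP in the gas phase is 8.3 kcal/mol higher than counted from the separated molecules. Keep basis-set superposition in mind: with a double-zeta basis, partners that sit close use each other's basis functions, so the complex and the saddle point both come out a few kcal/mol too low relative to the separated molecules.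

Next, what happens when you keep the geometries and change the level? On the geometries optimised at B3LYP-D3(BJ)/def2-SVP, the saddle point's and those of the minima on both sides, the barrier in electronic energy above the separated molecules in the gas phase comes to 14.8 kcal/mol at B3LYP-D3(BJ)/def2-SVP, 13.2 kcal/mol at B3LYP-D3(BJ)/6-31G(d), 18.8 kcal/mol at B3LYP-D3(BJ)/def2-TZVP, 19.8 kcal/mol at ωB97X-D/6-311+G(d,p) and 20.8 kcal/mol at ωB97M-V/def2-TZVP. How far does each one move from the starting level? Set against B3LYP-D3(BJ)/def2-SVP, B3LYP-D3(BJ)/6-31G(d)//B3LYP-D3(BJ)/def2-SVP lowers the barrier, counted from the separated molecules, by 1.6 kcal/mol; both barriers are in electronic energy in the gas phase. Then, set against B3LYP-D3(BJ)/def2-SVP, B3LYP-D3(BJ)/def2-TZVP//B3LYP-D3(BJ)/def2-SVP raises the barrier, counted from the separated molecules, by 4.0 kcal/mol; both barriers are in electronic energy in the gas phase. Likewise, set against B3LYP-D3(BJ)/def2-SVP, ωB97X-D/6-311+G(d,p)//B3LYP-D3(BJ)/def2-SVP raises the barrier, counted from the separated molecules, by 5.0 kcal/mol; both barriers are in electronic energy in the gas phase.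

And with a continuum around the molecules? You have two models and two media, so four answers. At B3LYP-D3(BJ)/def2-SVP, in electronic energy, a conductor-like polarizable continuum model of acetonitrile in place of the gas phase raises the barrier, counted from the separated molecules, by 2.0 kcal/mol; at B3LYP-D3(BJ)/def2-SVP, in electronic energy, the SMD (solvation model based on density) continuum model of acetonitrile in place of the gas phase moves the barrier, counted from the separated molecules, by 1.0 kcal/mol: the two values count as about the same. At B3LYP-D3(BJ)/def2-SVP, in electronic energy, a conductor-like polarizable continuum model of toluene in place of the gas phase raises the barrier, counted from the separated molecules, by 1.2 kcal/mol; at B3LYP-D3(BJ)/def2-SVP, in electronic energy, the SMD (solvation model based on density) continuum model of toluene in place of the gas phase moves the barrier, counted from the separated molecules, by 0.4 kcal/mol: the two values count as about the same.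

Where does the step lead? The path has a -59.8 kcal/mol reaction energy at ωB97M-V/def2-TZVP//B3LYP-D3(BJ)/def2-SVP in the gas phase, in electronic energy, between the minima at the two ends of the path. The geometry's level gives a -57.5 kcal/mol reaction energy at B3LYP-D3(BJ)/def2-SVP in the gas phase, in electronic energy, between the minima at the two ends of the path. The two sides show a -66.1 kcal/mol reaction energy at ωB97M-V/def2-TZVP//B3LYP-D3(BJ)/def2-SVP in the gas phase, in electronic energy, between the separate, relaxed molecules of the two sides. The blind forecast of -60.0 kcal/mol for the reaction energy in electronic energy between the separate, relaxed molecules of the two sides at ωB97M-V/def2-TZVP//B3LYP-D3(BJ)/def2-SVP in the gas phase was 6.1 kcal/mol too high.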